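`[N-:5]=[N+:1]=[O:2].CN(C)C(=O)[C:8]1=[CH:6]CCCC1`

In the alkene partner, C8 carries the dimethylamide group and no hydrogen, while C6 carries one hydrogen, and the double bond between them lies in a six-membered carbon ring. Nitrous oxide has N1 in the centre, with N5 at one end and O2 at the other. The reaction as drawn is `[N-:5]=[N+:1]=[O:2].CN(C)C(=O)[C:8]1=[CH:6]CCCC1>>CN(C)C(=O)[C@@:8]12CCCC[C@@H:6]1[N:5]=[N:1][O:2]2`. As drawn, from left to right, this step is a 1,3-dipolar cycloaddition of nitrous oxide to an alkene. O2-C8 forms at the carbon bearing the amide, and N5-C6 forms at the carbon bearing the hydrogen. C8-C6 drops to a single bond, and O2-N1 drops to a single bond as well. The product holds a ring of five atoms fused to the six-membered ring.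

From these structures, the forecaster reasoned that nitrous oxide was a reluctant dipole. It thought that the frontier orbitals of the dipole lay far from those of an ordinary alkene. It also reasoned that binding oxygen at a carbon with no hydrogen would be harder. The barrier was expected to sit slightly above that of an unsubstituted alkene. For the overall energy, the forecaster reasoned that two strong new bonds would outweigh the pi bonding given up. It expected the fragile new ring with its weak nitrogen-oxygen bond to trim that gain. The lost conjugation between amide and alkene should trim it further.

For the numbers that follow, unless something else is named, an energy here is an electronic energy at ωB97M-V/def2-TZVP on geometries from B3LYP-D3(BJ)/def2-SVP in the gas phase and a barrier is counted from the separated molecules. The calculation places the saddle point at a barrier of 34.5 kcal/mol at ωB97M-V/def2-TZVP//B3LYP-D3(BJ)/def2-SVP in the gas phase, in electronic energy, above the separated molecules. The blind forecast of 29.0 kcal/mol for the barrier in electronic energy above the separated molecules at ωB97M-V/def2-TZVP//B3LYP-D3(BJ)/def2-SVP in the gas phase was 5.5 kcal/mol too low.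

The first correction is zero-point energy, which brings a barrier of 35.3 kcal/mol at ωB97M-V/def2-TZVP//B3LYP-D3(BJ)/def2-SVP in the gas phase, in electronic energy with zero-point energy, above the separated molecules. Enthalpy comes next: the barrier, counted from the separated molecules, moves by 0.1 kcal/mol when enthalpy takes the place of electronic energy at B3LYP-D3(BJ)/def2-SVP in the gas phase: the two values count as about the same. With free energy, the barrier, counted from the separated molecules, rises by 11.5 kcal/mol when free energy (harmonic, 1 atm) takes the place of electronic energy at B3LYP-D3(BJ)/def2-SVP in the gas phase. The same saddle point then stands at a barrier of 46.0 kcal/mol at ωB97M-V/def2-TZVP//B3LYP-D3(BJ)/def2-SVP in the gas phase, in free energy (harmonic, 1 atm), above the separated molecules.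

The treatment of low modes after Grimme gives each vibration an entropy between that of a harmonic oscillator and that of a free rotor, the closer to the rotor the softer the vibration, and it leaves zero-point energy and enthalpy harmonic. This treatment yields a barrier of 46.7 kcal/mol at ωB97M-V/def2-TZVP//B3LYP-D3(BJ)/def2-SVP in the gas phase, in free energy (low modes after Grimme, 1 atm), above the separated molecules. A change of standard state brings a barrier of 44.1 kcal/mol at ωB97M-V/def2-TZVP//B3LYP-D3(BJ)/def2-SVP in the gas phase, in free energy (harmonic, 1 M), above the separated molecules. With both choices applied, the saddle point stands at a barrier of 44.8 kcal/mol at ωB97M-V/def2-TZVP//B3LYP-D3(BJ)/def2-SVP in the gas phase, in free energy (low modes after Grimme, 1 M), above the separated molecules.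

What remains is where the step leads. The reaction has a reaction energy of -11.3 kcal/mol at ωB97M-V/def2-TZVP//B3LYP-D3(BJ)/def2-SVP in the gas phase, in electronic energy, between the separate, relaxed molecules of the two sides. The blind forecast of -17.0 kcal/mol for the reaction energy in electronic energy between the separate, relaxed molecules of the two sides at ωB97M-V/def2-TZVP//B3LYP-D3(BJ)/def2-SVP in the gas phase was 5.7 kcal/mol too low. The path has a reaction energy of -1.4 kcal/mol at ωB97M-V/def2-TZVP//B3LYP-D3(BJ)/def2-SVP in the gas phase, in electronic energy, between the minima at the two ends of the path. The calculation also yields a reaction energy of 5.8 kcal/mol at B3LYP-D3(BJ)/def2-SVP in the gas phase, in electronic energy, between the minima at the two ends of the path.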